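`CC(C)[C@H:5]1[O:4][C@H:7]1C`

An isopropyl group sits on C5 and a methyl group on C7 in the reaction drawn as `CC(C)[C@H:5]1[O:4][C@H:7]1C>>CC(C)[CH2:5][O+:4]=[C-:7]C`. Its class: steps of two public data sets, computed anew, in which bonds between the same elements form, break and change their order in the same pattern.

The reactant, `CC(C)[C@H:5]1[O:4][C@H:7]1C`, is an epoxide, a three-membered ring of C5, O4 and C7. Each ring carbon carries one hydrogen and one alkyl group. On C7 that hydrogen is H7, the migrating atom of the step; the hydrogen on C5 stays where it is. The isopropyl group is joined to C5 through its branching carbon, and the methyl group stands directly on C7. Both ring carbons are stereocentres as drawn, and the reactant holds no formal charge. Four named atoms take part: C5, O4, C7 and H7.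

Two bonds break in this step, C7-H7 and the ring bond C5-C7. One bond forms, C5-H7, so H7 passes from C7 to its neighbour C5. O4-C7 rises to a double bond. The other carbon-oxygen bond of the ring is a single bond on both sides of the reaction, and the isopropyl and methyl groups keep their places on their carbons. The product, `C[C-:7]=[O+:4][CH2:5]C(C)C`, is an open chain in which C5 is a methylene carbon, O4 bears a formal positive charge, and C7, now with no hydrogen, bears a formal negative charge. Neither carbon is a stereocentre there. At the saddle point, three of the four named atoms form a ring, and a bond that changes lies outside it.

Counted from the minimum at the reactant end of the path: electronic energies, gas phase, geometries from B3LYP-D3(BJ)/def2-SVP throughout. This step's barrier is 79.4 kcal/mol at M06-2X/def2-TZVP and 77.9 kcal/mol at ωB97M-V/def2-TZVP: it moves by -1.5 kcal/mol. In its class, 223 steps computed alike, the same change comes to -0.8 kcal/mol in the median and to between -2.2 kcal/mol and -0.2 kcal/mol in eight of ten: this step lies inside that span. What to allow for on a next step of this class computed alike: 1.4 kcal/mol around the barrier at M06-2X/def2-TZVP with the class's median added, as in eight of ten or more of these steps. This step's own sum, 78.6 kcal/mol, misses its barrier at ωB97M-V/def2-TZVP by 0.7 kcal/mol: within the allowance; with nothing added the two barriers lie 1.5 kcal/mol apart; this step is one of the 223 steps counted.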